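The question is how far along its path the saddle point of this step lies, and where that position stands among the steps of its class. At the reactant end of the path nothing has changed yet: two separate molecules are present, each with its bonds as drawn. The whole step is drawn as `[F:1][C:8][F:6].CC(=O)C(C)(C)[C:9]#[CH:5]>>CC(=O)C(C)(C)[C:9]1=[CH:5][C@@:8]1([F:1])[F:6]`. The step drawn here, read from left to right, is an addition of a singlet carbene to an alkyne (a cyclopropene forms).

The carbene is difluorocarbene, `[F:1][C:8][F:6]`: C8 is bonded to F1 and F6 and to nothing else. The alkyne is `CC(=O)C(C)(C)[C:9]#[CH:5]`, a terminal alkyne with a ketone in its side chain. Its two alkyne carbons bear different groups. C5 is the terminal carbon and carries one hydrogen. C9 is the internal carbon and carries a quaternary carbon. That quaternary carbon bears two methyl groups and an acetyl group, so the carbonyl carbon of the ketone stands two bonds away from C9 and the carbonyl oxygen three.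

In the step, C8 adds across the alkyne. Two bonds form, C8-C5 and C8-C9, and both new bonds start from the same atom, C8. No bond breaks as drawn. C5-C9 is drawn as a triple bond in the alkyne and as a double bond in the product. F1-C8 and C8-F6 are drawn as single bonds on both sides of the arrow.

The product is `CC(=O)C(C)(C)[C:9]1=[CH:5][C@@:8]1([F:1])[F:6]`, a cyclopropene. Its ring has three carbons: C5, C8 and C9. C8 is the saturated ring carbon and bears F1 and F6. C5 is a ring carbon of the double bond and bears its hydrogen. C9 is the other ring carbon of the double bond and bears the quaternary carbon with its two methyl groups and its acetyl group. The ketone is drawn alike on both sides. The path was followed from the saddle point down to both ends, and the bonds to measure along it are the two new ones at C8.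

A bond's progress is the share made of its change in Wiberg bond order from end to end of the path; the energies, electronic, in the gas phase, at B3LYP-D3(BJ)/def2-SVP, count from the complex of the two partners. 8.3 kcal/mol up to the saddle point, -53.5 kcal/mol from end to end of the path. The saddle point has C8-C5 at 2.50 Å (bond order 0.37) and C8-C9 at 1.93 Å (bond order 0.42). The 207 steps of its class, computed alike, have a median of 27% for how far the two forming bonds have come at the saddle point, and eight of ten lie between 20% and 36%; here it is 38% on the mean: this step lies over the upper end of that span. These steps split at their median reaction energy, -55.8 kcal/mol: the more downhill half has its saddle points at a median of 25%, the other half at 32%: in this class the bonds have come less far at the saddle points of the more downhill steps; this step is of the less downhill half. Its class beside two others computed alike, in the order of their median reaction energies; each gives that median and the median of how far the bonds have come at the saddle points: this step's own class, 207 steps: -55.8 kcal/mol, 27%; 168 steps of the kind a [3,3]-sigmatropic rearrangement of an allylic cyanate or thiocyanate to an isocyanate or isothiocyanate: -29.7 kcal/mol, 38%; 167 steps of the kind a [2+2] cycloreversion of a beta-lactone to a ketene and a carbonyl compound: +25.3 kcal/mol, 62%. Within 9 points of the median of this step's class: there lie eight of ten or more of its steps, and so much a next step of the class has to allow for; less far the more downhill that next step is. On the same geometries the more reliable ωB97M-V/def2-TZVP gives this step a barrier of 14.4 kcal/mol and a reaction energy of -47.4 kcal/mol. At ωB97M-V/def2-TZVP the median reaction energy for this step's class would be about -52 kcal/mol in place of -55.8 kcal/mol.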